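`[CH:5]#[N+:8][NH-:9].c1coc([C:4]#[CH:6])n1>>c1coc(-[c:4]2[cH:5][n:8][nH:9][cH:6]2)n1`

`[CH:5]#[N+:8][NH-:9].c1cc([C:4]#[CH:6])ccn1>>c1cc(-[c:4]2[cH:5][n:8][nH:9][cH:6]2)ccn1`

Taken from left to right as drawn, the one reaction is a 1,3-dipolar cycloaddition of a nitrile imine to an alkyne and so is the other.

Both reactions start from the same nitrile imine, `[CH:5]#[N+:8][NH-:9]`, a chain of C5, N8 and N9 with a plus charge on N8 and a minus charge on N9. Its partner on the left-hand side is a terminal alkyne: `C#Cc1ncco1` in the oxazol-2-yl member and `C#Cc1ccncc1` in the 4-pyridyl member. On the right-hand side stands a single molecule, `c1coc(-c2cn[nH]c2)n1` for the oxazol-2-yl member and `c1cc(-c2cn[nH]c2)ccn1` for the 4-pyridyl member.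

In both members, the right-hand side has two bonds that the left-hand side does not, C5-C4 and N9-C6. They close a five-membered ring of C4, C5, N8, N9 and C6. No link between two atoms is gone. C5-N8 and C4-C6 are triple bonds on the left and double bonds in the ring as drawn, and the charges on N8 and N9 have disappeared.

The one group that changes is the ring on C4: oxazol-2-yl, joined through the carbon between its oxygen and nitrogen, or 4-pyridyl, joined through the carbon opposite its nitrogen. On each side it sits directly on C4, an atom whose bonds change: an alkyne carbon on the left, a ring carbon on the right.

Lower means further towards the negative; at 1.0 kcal/mol or less apart, two reaction energies are too close to call; only the level changes; the reaction energies stay electronic and in the gas phase; structures are not part of the comparison: reactants and products are those optimised at B3LYP-D3(BJ)/def2-SVP for both levels; both reaction energies are defined alike: the difference between the separate, relaxed molecules of the two sides, with the left-hand side subtracted.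

The reaction energies at B3LYP/def2-SVP are -110.6 kcal/mol (the oxazol-2-yl member) and -105.2 kcal/mol (the 4-pyridyl member): the oxazol-2-yl member is lower in reaction energy by 5.4 kcal/mol.

At B3LYP-D3(BJ)/def2-SVP the reaction energy of the oxazol-2-yl member is -115.3 kcal/mol and that of the 4-pyridyl member -110.5 kcal/mol: a difference of 4.8 kcal/mol, and the oxazol-2-yl member lies lower.

The difference, the 4-pyridyl member's reaction energy less the oxazol-2-yl member's, is itself a reaction energy: that of a formal exchange, the 4-pyridyl member's reaction run forwards and the oxazol-2-yl member's run backwards.

The oxazol-2-yl member's reaction energy shifts by -4.7 kcal/mol between B3LYP/def2-SVP and B3LYP-D3(BJ)/def2-SVP; the 4-pyridyl member's shifts by -5.3 kcal/mol; the difference between the two changes by 0.6 kcal/mol, from +5.4 kcal/mol to +4.8 kcal/mol.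

From 136 reactions of this class 114 pairs were formed and counted: the median shift of a reaction energy is 7.9 kcal/mol in size, the median change of a difference 0.5 kcal/mol; eight in ten differences change by 1.4 kcal/mol or less; ranking is possible at B3LYP/def2-SVP for 94 pairs: at B3LYP-D3(BJ)/def2-SVP the ranking comes out the same in 85, opposite in none, too close to call in 9; this pair was itself counted.

Looking ahead to the next pair of this class, no correction is applied: the difference at B3LYP/def2-SVP is taken over at B3LYP-D3(BJ)/def2-SVP, and eight times out of ten that misses by 1.4 kcal/mol or less; the ranking is kept in 85 of 94 ranked pairs; single reaction energies are shifted at least twice as much, 7.9 kcal/mol against 0.5 kcal/mol in the median; what is measured is the change of level, not the error of either level.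

This pair's own difference changes by 0.6 kcal/mol between the two settings, within the rule's 1.4 kcal/mol; at B3LYP/def2-SVP as at B3LYP-D3(BJ)/def2-SVP, the lower reaction energy belongs to the oxazol-2-yl member.

How often such an estimate holds was counted on some computed cases of the class; for further cases it may hold less often.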